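`C/[CH:8]=[CH:4]\[CH2:6][O:7]/[CH:9]=[CH:1]/C1OCCO1`

Student: How high is the barrier for this rearrangement, and how does the number depend on the level at which it is evaluated?

Tutor: Start with the ring of atoms in which the bonds change. At the saddle point the reacting atoms C1, C9, O7, C6, C4 and C8 form a ring of six atoms, and its shape is a boat. Now read the reactant `C/[CH:8]=[CH:4]\[CH2:6][O:7]/[CH:9]=[CH:1]/C1OCCO1` along that chain. C1 and C9 are drawn with a double bond, C9 is tied to O7, O7 to the methylene carbon C6, C6 to C4, and C4 has a double bond to C8, which carries the methyl group. C1 carries the dioxolane ring, which has five atoms and stays as it is.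

In the product `C[C@@H:8]([CH:4]=[CH2:6])[C@@H:1](C1OCCO1)[CH:9]=[O:7]` the ends of the chain are joined: C1-C8 forms. On the other side of the ring O7-C6 breaks. The rest is a change of bond order. C9-O7 rises to a double bond and gives the aldehyde; C6-C4 rises to a double bond and gives the vinyl group. C1-C9 drops to a single bond, and C4-C8 drops to a single bond. One bond forms and one breaks, all in the same step.

What does this passage cost, and what is left over at the end? A convention comes before any value: unless something else is named, an energy here is an electronic energy at B3LYP-D3(BJ)/def2-SVP in the gas phase, and a barrier is counted from the reactant at its lowest located minimum. The structures were optimised at B3LYP-D3(BJ)/def2-SVP, and for the product side the calculation finds a reaction energy in electronic energy between the separate, relaxed molecules of the two sides at B3LYP-D3(BJ)/def2-SVP in the gas phase that comes to -14.4 kcal/mol.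

How does the barrier read at each of the three levels? Here, with the saddle point and the minima on both sides kept as optimised at B3LYP-D3(BJ)/def2-SVP, the barrier in electronic energy above the reactant at its lowest located minimum in the gas phase comes to 30.7 kcal/mol at B3LYP-D3(BJ)/def2-SVP, 30.3 kcal/mol at B3LYP-D3(BJ)/6-31G(d) and 38.4 kcal/mol at ωB97X-D/def2-SVP.

Take the other basis set with the same functional next: going from B3LYP-D3(BJ)/def2-SVP to B3LYP-D3(BJ)/6-31G(d)//B3LYP-D3(BJ)/def2-SVP, in electronic energy in the gas phase, moves the barrier, counted from the reactant at its lowest located minimum, by 0.4 kcal/mol, which counts as about the same. For the balance of the step this level returns a reaction energy in electronic energy between the separate, relaxed molecules of the two sides at B3LYP-D3(BJ)/6-31G(d)//B3LYP-D3(BJ)/def2-SVP in the gas phase that comes to -14.4 kcal/mol.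

Then the other functional with the original basis set: going from B3LYP-D3(BJ)/def2-SVP to ωB97X-D/def2-SVP//B3LYP-D3(BJ)/def2-SVP, in electronic energy in the gas phase, raises the barrier, counted from the reactant at its lowest located minimum, by 7.7 kcal/mol. The balance of the step comes out there as a reaction energy in electronic energy between the separate, relaxed molecules of the two sides at ωB97X-D/def2-SVP//B3LYP-D3(BJ)/def2-SVP in the gas phase that comes to -16.1 kcal/mol.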